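`CC(=O)[C:6]#[N+:4][O-:1].CO[C:5]#[CH:3]`

The question: which bonds change in this step, how far have they come at the transition state, and how high is the barrier?

An acetyl group sits on C6, and C6 is triple-bonded to N4, which carries O1. N4 bears a formal positive charge and O1 a formal negative one. A methoxy group sits on C5 of the alkyne, and C3 at the other end bears a hydrogen. Partner A is `CC(=O)[C:6]#[N+:4][O-:1]`, which bears O1, N4 and C6, and partner B is `[CH:3]#[C:5]OC`, which bears C3 and C5. The step drawn here, read from left to right, is a 1,3-dipolar cycloaddition of a nitrile oxide to an alkyne. Two bonds form, C6-C5 and O1-C3. The drawn product holds a five-membered ring.

The forecaster reasoned that the acetyl group would draw electron density away and make C6 the electrophilic end of the dipole. It reasoned that O1 would be the electron-rich end. The forecaster expected the methoxy group to push electron density through the triple bond onto C3. It concluded that C3 would be the nucleophilic carbon of the alkyne. It argued that the drawn path would pair that carbon with the nucleophilic oxygen. The forecaster expected this mismatch to raise the barrier. The forecaster reasoned that C6-C5 would be further along than O1-C3, since the dipole carbon should have the larger orbital coefficient. It thought the oxygen end would be softer and would form its bond later. It judged that the mismatch would temper this imbalance and would not reverse it. It also guessed a length for each forming bond at the saddle point.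

Now the transition state. The optimised structure has 2.24 Å for C6-C5 and 2.33 Å for O1-C3 at the transition state. For comparison, the closed ring has C6-C5 measuring 1.44 Å at the product end of the path and O1-C3 measuring 1.35 Å. On the carbon-carbon distance, the blind forecast of 2.18 Å for C6-C5 at the transition state is 0.06 Å shorter than the calculated value and counts as a hit. The forecast of 2.30 Å for O1-C3 is 0.03 Å shorter than the calculated value and counts as a hit.

By bond order is meant the Wiberg bond order in the IAO basis, by charge the IAO charge, at B3LYP-D3(BJ)/def2-SVP. How far, then, has each bond come? The calculation shows C6-C5 with a bond order of 0.26 at the transition state and O1-C3 with a bond order of 0.20. C6-C5 stands at 22% of its change in bond order, and O1-C3 stands at 18% of its change in bond order. On average the two forming bonds stand at 20% of their change in bond order. Their progress comes with a synchronicity of 0.88 at the transition state. The blind forecast that C6-C5 would be further along than O1-C3 at the transition state stays open: the calculation does not settle it. Among the bonds already present, the optimised geometry has N4-O1 with a bond order of 1.49 at the transition state, C6-N4 with a bond order of 2.06 and C5-C3 with a bond order of 2.49.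

Where on the path does this saddle point lie? The saddle point is early, and the path has a single stage.

How high is the barrier? The level is B3LYP-D3(BJ)/def2-TZVP//B3LYP-D3(BJ)/def2-SVP in the gas phase and the energies are given in free energy (harmonic, 1 M), unless something else is named; a barrier is counted from the complex of the two partners. The climb comes out as a barrier in free energy (harmonic, 1 M) above the complex of the two partners at B3LYP-D3(BJ)/def2-TZVP//B3LYP-D3(BJ)/def2-SVP in the gas phase that comes to 22.9 kcal/mol. The blind forecast of 19.0 kcal/mol for the barrier in free energy (harmonic, 1 M) above the complex of the two partners at B3LYP-D3(BJ)/def2-TZVP//B3LYP-D3(BJ)/def2-SVP in the gas phase lies 3.9 kcal/mol under the calculated value.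

What does it cost, in electronic energy, to bend each partner into shape, and what comes back from their contact? The 16.2 kcal/mol of electronic energy to distort partner A, the 8.2 kcal/mol of electronic energy to distort partner B and the electronic interaction energy of -14.0 kcal/mol between them add up to the barrier of 10.4 kcal/mol in electronic energy above the separated molecules at B3LYP-D3(BJ)/def2-SVP in the gas phase.

Which frontier orbital pair lies closer in energy? The gap from the HOMO of partner B to the LUMO of partner A at B3LYP-D3(BJ)/def2-SVP, 4.3 eV, is smaller than the gap from the HOMO of partner A to the LUMO of partner B at B3LYP-D3(BJ)/def2-SVP, 9.0 eV.

Where does the step end? The path closes with a reaction energy in free energy (harmonic, 1 M) between the minima at the two ends of the path at B3LYP-D3(BJ)/def2-TZVP//B3LYP-D3(BJ)/def2-SVP in the gas phase that comes to -61.7 kcal/mol.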